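`CC[N:9]=[N+:3]=[N-:4].C[C:8](C=O)=[CH2:1]>>CC[N:9]1[N:3]=[N:4][CH2:1][C@@:8]1(C)C=O`

`CC[N:9]=[N+:3]=[N-:4].CS(=O)(=O)[C:8](C)=[CH2:1]>>CC[N:9]1[N:3]=[N:4][CH2:1][C@@:8]1(C)S(C)(=O)=O`

The pair shown is made of two reactions of a single class: from left to right as drawn, a 1,3-dipolar cycloaddition of an azide to an alkene each time.

One thing separates the two drawings: the group on C8, a formyl group in the formyl member and a methylsulfonyl group in the methylsulfonyl member. On the left-hand side of each reaction stand two separate molecules. One is the same ethyl azide in both, a chain N9, N3, N4 with the ethyl group on N9, a positive formal charge on N3 and a negative formal charge on N4. The other is the alkene, with its double bond C8-C1: C1 is a methylene end, and C8 carries a methyl group and the varied group. On the right-hand side stands one molecule, with a ring of five atoms running N9, N3, N4, C1, C8 and back to N9. Two bonds are new in both reactions, N9-C8 and N4-C1. N9-N3 drops to a single bond, C8-C1 drops to a single bond, and the formal charges on N3 and N4 are gone. The varied group sits directly on C8, an atom whose bonds change, on both sides: on the left on a carbon of the double bond, on the right on a ring carbon bonded to N9 and C1. It is joined through the formyl carbon in the formyl member and through sulfur in the methylsulfonyl member.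

The structures of reactants and products were optimised once, at B3LYP-D3(BJ)/def2-SVP, and both levels use them; only the level changes; the reaction energies stay electronic and in the gas phase; lower means further towards the negative; at 1.0 kcal/mol or less apart, two reaction energies are too close to call; both reaction energies are defined alike: the difference between the separate, relaxed molecules of the two sides, with the left-hand side subtracted.

Taken at B3LYP-D3(BJ)/def2-SVP, the reaction energy is -24.2 kcal/mol in the formyl member's case and -34.1 kcal/mol in the methylsulfonyl member's; the difference comes to 9.9 kcal/mol, and the lower value belongs to the methylsulfonyl member.

At ωB97M-V/def2-TZVP the reaction energy of the formyl member is -27.9 kcal/mol and that of the methylsulfonyl member -32.6 kcal/mol; the two differ by 4.7 kcal/mol, with the methylsulfonyl member the lower.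

The methylsulfonyl member's reaction energy less the formyl member's equals the energy of an exchange on paper, in which the methylsulfonyl member's reaction runs forwards and the formyl member's backwards.

As the level changes, the formyl member's reaction energy shifts by -3.7 kcal/mol, the methylsulfonyl member's by +1.5 kcal/mol; the difference between the two changes by 5.2 kcal/mol, from -9.9 kcal/mol to -4.7 kcal/mol.

The count for this class covers 490 pairs built from 505 reactions: this change of level shifts a reaction energy by 2.9 kcal/mol and the difference within a pair by 0.4 kcal/mol, median sizes; in eight pairs out of ten the difference changes by at most 0.9 kcal/mol; 350 pairs can be ranked at B3LYP-D3(BJ)/def2-SVP, and at ωB97M-V/def2-TZVP the ranking is unchanged in 297, reversed in 3 and lost, as too close, in 50; that count includes this pair.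

If a further pair from the class is to be judged, take the difference as it stands at B3LYP-D3(BJ)/def2-SVP and use that value at ωB97M-V/def2-TZVP: eight pairs out of ten stay within 0.9 kcal/mol; in 297 of the 350 ranked pairs the lower member stays the same; one reaction energy alone shifts by 2.9 kcal/mol in the median, at least double the 0.4 kcal/mol of a difference; the counts compare one setting with the other and give no verdict on either level.

This pair's own difference changes by 5.2 kcal/mol between the two settings, outside the rule's 0.9 kcal/mol; the methylsulfonyl member stays the lower member, at B3LYP-D3(BJ)/def2-SVP and at ωB97M-V/def2-TZVP.

How often such an estimate holds was counted on some computed cases of the class; for further cases it may hold less often.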